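Which bonds have to be made and which have to go in this step: `C[N-:9][N+:2]#[C:3]C(F)(F)F.C[C:1](c1ncco1)=[O:7]>>C[N:9]1[N:2]=[C:3](C(F)(F)F)[O:7][C@@:1]1(C)c1ncco1`?

Two new bonds have to be made, C3-O7 and N9-C1, and the drawing shows no bond that breaks outright. As drawn, from left to right, this step is a 1,3-dipolar cycloaddition of a nitrile imine to a carbonyl group.

Take the left side one molecule at a time. The first molecule, `C[N-:9][N+:2]#[C:3]C(F)(F)F`, is an open chain running N9, N2, C3. N9 carries a methyl group and a formal negative charge. N2 carries a formal positive charge and is joined to C3 by a triple bond. C3 carries the trifluoromethyl group.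

The second molecule, `C[C:1](=[O:7])c1ncco1`, is a ketone. Its carbonyl carbon C1 is double-bonded to O7 and carries a methyl group and an oxazole ring. That oxazole is joined through the ring carbon that stands between its oxygen and its nitrogen.

Now the right side, `C[N:9]1[N:2]=[C:3](C(F)(F)F)[O:7][C@@:1]1(C)c1ncco1`. The product is one neutral molecule with a new five-membered ring, and this ring is separate from the oxazole. The new ring runs N9, N2, C3, O7, C1 and closes back on N9. The triple bond N2-C3 is drawn there as a double bond, and O7-C1 drops to a single bond. N9 and N2 carry no formal charge on this side. C1 now holds four different partners: O7, N9, the methyl group and the oxazole ring. The drawing gives this stereocentre one defined configuration.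

All energies are electronic energies in the gas phase; each reaction energy is taken between the separate, relaxed molecules of the two sides; one set of geometries, optimised at B3LYP-D3(BJ)/def2-SVP, serves both levels. The reaction energy of this step is -53.4 kcal/mol at M06-2X/def2-TZVP, -55.8 kcal/mol at ωB97M-V/def2-TZVP: the reaction energy shifts by -2.4 kcal/mol. Within the class, over 67 counted steps, the median shift is -2.0 kcal/mol, with eight of ten between -2.9 kcal/mol and -1.3 kcal/mol; this step is among those counted and lies inside that span. For a further step in this class, the estimate of the reaction energy at ωB97M-V/def2-TZVP is the value at M06-2X/def2-TZVP less 2.0 kcal/mol, give or take 0.9 kcal/mol, as far as that span reaches from the median; that margin is on the change of level alone. Applied to this step, the rule turns -53.4 kcal/mol into -55.4 kcal/mol (less 2.0 kcal/mol), against -55.8 kcal/mol at ωB97M-V/def2-TZVP; the difference, 0.4 kcal/mol, is inside the margin.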